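Question: what does replacing the dimethylcarbamoyl group by the pentafluorophenyl group do to the barrier and to the transition state of this ring closure between a diene and an aldehyde?

For the dimethylcarbamoyl member the reaction is drawn as `C[C:5]([CH:3]=[CH2:8])=[CH2:9].CN(C)C(=O)C[CH:2]=[O:4]>>CN(C)C(=O)C[C@H:2]1[CH2:9][C:5](C)=[CH:3][CH2:8][O:4]1`. The diene is `[CH2:8]=[CH:3][C:5](=[CH2:9])C` in both members. The aldehyde is `CN(C)C(=O)C[CH:2]=[O:4]` in the dimethylcarbamoyl member and `[O:4]=[CH:2]Cc1c(F)c(F)c(F)c(F)c1F` in the pentafluorophenyl member. On the diene the reacting ends are C9 and C8, and C5, the neighbour of C9, carries the methyl group. On the aldehyde the reacting atoms are C2 and O4. C2 carries a methylene, and that methylene carries the varied group. The change therefore sits on the carbon next to C2, on no atom that gains or loses a bond. Two bonds form, C9-C2 and C8-O4, and they close a ring of six atoms: C2, C9, C5, C3, C8 and O4. C5-C3 rises to a double bond, while C9-C5, C3-C8 and C2-O4 each drop to a single bond.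

The forecaster reasoned that the methyl group would help the diene act as the donor toward the aldehyde. It reasoned that anything making the carbonyl more electrophilic would lower the barrier. The forecaster argued that neither group would be conjugated with the carbonyl. It expected the five fluorines to drain density from the ring and leave C2 more electron-poor. The forecaster thought the nitrogen lone pair would blunt the pull of the amide group. The forecaster pictured the fluorinated ring resting against the diene with favourable dispersion. The forecaster concluded that the pentafluorophenyl member would have the lower barrier, and that a definite gap would separate the two.

What follows is electronic energy at ωB97M-V/def2-TZVP on geometries from B3LYP-D3(BJ)/def2-SVP in the gas phase, with each barrier counted from the separated molecules, wherever nothing else is named. The blind forecast that the pentafluorophenyl member would have the lower barrier does not hold: the barrier in electronic energy above the separated molecules at ωB97M-V/def2-TZVP//B3LYP-D3(BJ)/def2-SVP in the gas phase for the dimethylcarbamoyl member, 22.8 kcal/mol, is lower than that for the pentafluorophenyl member, 25.8 kcal/mol. The blind forecast of 2.0 kcal/mol for the gap by which the pentafluorophenyl member would lie below the other, both barriers taken in electronic energy above the separated molecules at ωB97M-V/def2-TZVP//B3LYP-D3(BJ)/def2-SVP in the gas phase, came out 5.0 kcal/mol too large. Read as a difference between the members, the barrier in electronic energy above the separated molecules at ωB97M-V/def2-TZVP//B3LYP-D3(BJ)/def2-SVP in the gas phase of the pentafluorophenyl member lies 3.0 kcal/mol above that of the dimethylcarbamoyl member.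

The transition states come next. By bond order is meant the Wiberg bond order in the IAO basis, by charge the IAO charge, at B3LYP-D3(BJ)/def2-SVP. The varied group hangs on the methylene at C2. The bonds to ask about are C9-C2 and then C8-O4. At the transition state of the dimethylcarbamoyl member, C9-C2 is further along than C8-O4. Across the pair, the two members are about the same in the share of its change in bond order that C9-C2 has made, the share of its change in bond order that C8-O4 has made, the charge on C9, the charge on C8 and the charge on C2, all at the transition state. For the carbonyl oxygen, the charge on O4 at the transition state of the dimethylcarbamoyl member, -0.48 e, is more negative than that at the transition state of the pentafluorophenyl member, -0.45 e.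

Turning to where the step ends, the reaction energy in electronic energy between the separate, relaxed molecules of the two sides at ωB97M-V/def2-TZVP//B3LYP-D3(BJ)/def2-SVP in the gas phase for the dimethylcarbamoyl member, -29.0 kcal/mol, and that for the pentafluorophenyl member, -28.2 kcal/mol, are about the same. The method used for the geometries comes last, and there the barrier in electronic energy above the separated molecules at B3LYP-D3(BJ)/def2-SVP in the gas phase for the dimethylcarbamoyl member, 16.4 kcal/mol, is lower than that for the pentafluorophenyl member, 20.2 kcal/mol.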